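On the left of `COC(OC)[C:2]([N-:8][N+:6]#[C:4]C)=[C:7](C)[CH3:5]>>COC(OC)/[C:2](=[N:8]/[N:6]=[CH:4]/C)[C:7](C)=[CH2:5]`, the nitrile carbon C4 carries a methyl group and a triple bond to N6, which bears the positive charge; N6 is joined to N8, which bears the negative charge. N8 is bonded to C2, and C2 also holds a dimethoxymethyl group and a double bond to C7. C7 carries two methyl groups, and one of them, C5, holds H5. On the right, C4 holds the former H5 beside its methyl group and is double-bonded to N6, C2 is double-bonded to N8, and C5 is a methylene end double-bonded to C7. Setting the two sides against each other, H5-C4 forms and H5-C5 breaks. In the same step, C5-C7 rises to a double bond, C2-N8 rises to a double bond and C7-C2 drops to a single bond, while N6-C4 goes from triple to double as drawn. As drawn, from left to right, this step is a [1,6] shift of hydrogen from a methyl group, cis to the dipole on the far carbon of the vinyl group, to the nitrile carbon of an N-vinyl nitrile imine, giving an azine. This shift is one of two rival steps of this nitrile imine, and this calculation does not show it to beat the other, ring closure to a 4H-pyrazole. The saddle point and the minima on both sides were optimised at B3LYP-D3(BJ)/def2-SVP, and each other level named below is a single point on those geometries. How high is the barrier for carrying H5 across to C4, what reaction energy goes with it, and how far do these numbers differ from level to level? The setting, unless another is named: electronic energy, B3LYP-D3(BJ)/def2-SVP, the gas phase, with a barrier measured from the reactant at its lowest located minimum. The step has a barrier that comes to 22.4 kcal/mol above the reactant at its lowest located minimum, in electronic energy at B3LYP-D3(BJ)/def2-SVP in the gas phase. Its two ends are separated by a reaction energy that comes to -20.1 kcal/mol between the reactant and the product, each at its lowest located minimum, in electronic energy at B3LYP-D3(BJ)/def2-SVP in the gas phase. Among the single points, the next hybrid level on the same basis set gives a barrier that comes to 21.5 kcal/mol above the reactant at its lowest located minimum, in electronic energy at PBE0-D3(BJ)/def2-SVP//B3LYP-D3(BJ)/def2-SVP in the gas phase. For the two ends, the calculation has a reaction energy that comes to -18.8 kcal/mol between the reactant and the product, each at its lowest located minimum, in electronic energy at PBE0-D3(BJ)/def2-SVP//B3LYP-D3(BJ)/def2-SVP in the gas phase. With B3LYP-D3(BJ)/def2-SVP as the reference, PBE0-D3(BJ)/def2-SVP//B3LYP-D3(BJ)/def2-SVP moves the barrier, counted from the reactant at its lowest located minimum, by no more than 0.9 kcal/mol, in electronic energy in the gas phase: the two values count as about the same. A further single point brings a barrier that comes to 24.4 kcal/mol above the reactant at its lowest located minimum, in electronic energy at ωB97M-V/def2-TZVP//B3LYP-D3(BJ)/def2-SVP in the gas phase. Beside it stands a reaction energy that comes to -26.9 kcal/mol between the reactant and the product, each at its lowest located minimum, in electronic energy at ωB97M-V/def2-TZVP//B3LYP-D3(BJ)/def2-SVP in the gas phase. With B3LYP-D3(BJ)/def2-SVP as the reference, ωB97M-V/def2-TZVP//B3LYP-D3(BJ)/def2-SVP gives a barrier, counted from the reactant at its lowest located minimum, that is 2.0 kcal/mol higher, in electronic energy in the gas phase. The remaining single point yields a barrier that comes to 22.9 kcal/mol above the reactant at its lowest located minimum, in electronic energy at ωB97X-D/6-311+G(d,p)//B3LYP-D3(BJ)/def2-SVP in the gas phase. With it comes a reaction energy that comes to -25.5 kcal/mol between the reactant and the product, each at its lowest located minimum, in electronic energy at ωB97X-D/6-311+G(d,p)//B3LYP-D3(BJ)/def2-SVP in the gas phase. With B3LYP-D3(BJ)/def2-SVP as the reference, ωB97X-D/6-311+G(d,p)//B3LYP-D3(BJ)/def2-SVP moves the barrier, counted from the reactant at its lowest located minimum, by no more than 0.5 kcal/mol, in electronic energy in the gas phase: the two values count as about the same.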